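Let us put the step on the board: `Fc1cc(-n2c(=O)c(c(S)c[n:1]2)OCC)ccc1.[Br:4][CH2:3]C=C>>Sc1c(OCC)c(n(-c2cc(ccc2)F)[n+:1]([CH2:3]C=C)c1)=O.[Br-:4]`. We begin with the substrate. N1 is a ring nitrogen bonded to two atoms: a ring carbon that bears one hydrogen, and the second ring nitrogen, which carries the fluorophenyl group. Going round the ring from that carbon, we meet the carbon with the thiol group, then the carbon with the ethoxy group, then the ring carbonyl. In the allyl bromide, C3 is a methylene carbon bonded to Br4 and to one carbon of the alkene. Across the arrow N1-C3 forms and C3-Br4 breaks. In the product N1 carries a formal positive charge, and bromide stands alone as an anion.

The step is a substitution of halide by the ring nitrogen of a pyridine-type heteroarene.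

How high is the climb to the saddle point? In which kind of energy do we quote it, and from which zero do we count?

We fix the setting: barriers count from the separate molecules, as gas-phase electronic energy, unless noted. The source of both energies and geometries is a neural network potential named OrbMol v2. The calculation gives the step a 35.7 kcal/mol barrier in electronic energy above the isolated molecules. The path began from a single initial conformer.

Now we change the kind of energy, and we need one definition on the board. In the treatment of low modes after Grimme, the entropy of each vibration lies between that of a harmonic oscillator and that of a free rotor, the softer vibrations lying closer to the rotor, while zero-point energy and enthalpy stay harmonic. On this count this step has a 49.6 kcal/mol barrier in free energy (Grimme's treatment of low modes, 298 K, 1 atm) above the isolated molecules. Put as a shift, free energy in place of electronic energy raises the barrier counted from the separated molecules by 13.9 kcal/mol.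

Now the zero. Where do we place it for two partners? Counting from the complex of the two partners instead of the separate molecules adds 6.5 kcal/mol to the electronic barrier. The step then carries a 42.2 kcal/mol barrier in electronic energy above the two partners' complex. Beside it we write a 43.3 kcal/mol barrier in free energy above the partners' complex. The potential imitates ωB97M-V/def2-TZVPD.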